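`[CH3:6][OH:9].FC(F)(F)[C:2](C1OCCO1)=[O:3]>>[CH2:6]=[O:9].FC(F)(F)[C@H:2](C1OCCO1)[OH:3]`

`[CH3:6][OH:9].FC(F)(F)[C:2](C1CC1)=[O:3]>>[CH2:6]=[O:9].FC(F)(F)[C@H:2](C1CC1)[OH:3]`

The pair shown is made of two reactions of a single class: from left to right as drawn, an uncatalysed transfer of two hydrogens from an alcohol to a carbonyl group each time.

Methanol stands on the left-hand side of both reactions, and formaldehyde stands on the right-hand side of both. Beside the methanol on the left, each member has a trifluoromethyl ketone, with C2 as its carbonyl carbon and O3 as its carbonyl oxygen. Beside the formaldehyde on the right, each member has a secondary alcohol, with the former H6 on C2 and the former H9 on O3. The bond changes are the same in both members. H6-C2 forms, and H9-O3 forms. H6-C6 breaks, and O9-H9 breaks. C6-O9 rises to a double bond, and C2-O3 drops to a single bond.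

The one group that is changed stands on C2. In the 1,3-dioxolan-2-yl member it is a five-membered ring of three carbons and two oxygens, joined to C2 through the ring carbon between the two oxygens. In the cyclopropyl member it is a three-membered ring of carbons, joined to C2 through one of them. On both sides of each reaction, this group stands directly on C2, an atom whose bonds change.

The structures of reactants and products were optimised once, at B3LYP-D3(BJ)/def2-SVP, and both levels use them; lower means more negative or less positive, and a lower member is named only where the two differ by more than 1.0 kcal/mol; neither the kind of energy nor the medium changes: each number is an electronic reaction energy in the gas phase; either member's reaction energy is a difference between the separate, relaxed molecules of the two sides: right-hand side less left-hand side.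

At B3LYP-D3(BJ)/def2-SVP the 1,3-dioxolan-2-yl member shows a reaction energy of -7.0 kcal/mol, the cyclopropyl member one of 2.9 kcal/mol, so that the 1,3-dioxolan-2-yl member lies 9.9 kcal/mol lower.

For the reaction energy at B3LYP-D3(BJ)/def2-TZVP the calculation returns -4.8 kcal/mol for the 1,3-dioxolan-2-yl member and 5.2 kcal/mol for the cyclopropyl member: a difference of 10.0 kcal/mol, and the 1,3-dioxolan-2-yl member lies lower.

On paper, the cyclopropyl member's reaction forwards and the 1,3-dioxolan-2-yl member's backwards add up to an exchange, whose energy is the cyclopropyl member's reaction energy less the 1,3-dioxolan-2-yl member's.

From B3LYP-D3(BJ)/def2-SVP to B3LYP-D3(BJ)/def2-TZVP, +2.2 kcal/mol is the shift of the 1,3-dioxolan-2-yl member's reaction energy and +2.3 kcal/mol that of the cyclopropyl member's; the difference was +9.9 kcal/mol and becomes +10.0 kcal/mol: a change of 0.1 kcal/mol.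

The count for this class covers 249 pairs built from 225 reactions: by size, reaction energies shift by 1.0 kcal/mol in the median and differences change by 0.4 kcal/mol; eight in ten differences change by no more than 0.8 kcal/mol; a lower member is named at B3LYP-D3(BJ)/def2-SVP in 157 pairs; at B3LYP-D3(BJ)/def2-TZVP that member stays lower in 146, gives way in none, and the call is too close in 11; this pair was itself counted.

Looking ahead to the next pair of this class, the difference at B3LYP-D3(BJ)/def2-SVP serves as the estimate at B3LYP-D3(BJ)/def2-TZVP, to within 0.8 kcal/mol eight times out of ten; of the 157 ranked pairs the ranking survives in 146; for a single reaction energy the median shift is 1.0 kcal/mol, two times the difference's 0.4 kcal/mol or more; the accuracy of either level is not what these counts test.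

The rule, applied to this pair, misses by 0.1 kcal/mol, within the 0.8 kcal/mol allowed; and the 1,3-dioxolan-2-yl member keeps the lower reaction energy from B3LYP-D3(BJ)/def2-SVP to B3LYP-D3(BJ)/def2-TZVP.

How often such an estimate holds was counted on some computed cases of the class; for further cases it may hold less often.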